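Notes to self: one saddle point, several barriers.

The step: `C[C:9](C)(/[CH:7]=[CH:3]/c1ccccc1F)[O:8][C:1]#[N:6]>>C[C:9](C)=[CH:7][C@H:3](c1ccccc1F)[N:6]=[C:1]=[O:8]`. C9 carries two methyl groups and O8, and C9 is joined to C7. C7 is double-bonded to C3, and C3 carries a phenyl ring with a fluorine on the ring carbon next to the point of attachment. O8 carries the cyano group, with C1 triple-bonded to N6.

The step drawn here, read from left to right, is a [3,3]-sigmatropic rearrangement of an allylic cyanate or thiocyanate to an isocyanate or isothiocyanate.

Reading the two sides against each other, N6-C3 forms and O8-C9 breaks. C1-O8 rises to a double bond, C9-C7 rises to a double bond, and C7-C3 drops to a single bond. N6-C1 is drawn triple on the left and double on the right. At the transition state the reacting atoms form a ring of six atoms.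

How high is the climb to that saddle point? And what does the answer turn into once the kind of energy and the zero are chosen differently?

Unless the sentence names something else, read every energy as electronic energy at ωB97M-V/def2-TZVP on geometries from B3LYP-D3(BJ)/def2-SVP in the gas phase and every barrier as measured from the reactant at its lowest located minimum. On that footing the calculation gives a barrier of 15.0 kcal/mol in electronic energy above the reactant at its lowest located minimum at ωB97M-V/def2-TZVP//B3LYP-D3(BJ)/def2-SVP in the gas phase.

Now up the ladder of energy kinds, one rung at a time. Next comes a barrier of 13.8 kcal/mol in electronic energy with zero-point energy above the reactant at its lowest located minimum at ωB97M-V/def2-TZVP//B3LYP-D3(BJ)/def2-SVP in the gas phase. Enthalpy brings a barrier of 13.8 kcal/mol in enthalpy above the reactant at its lowest located minimum at ωB97M-V/def2-TZVP//B3LYP-D3(BJ)/def2-SVP in the gas phase. The free energy step has a barrier of 14.0 kcal/mol in free energy (harmonic, 1 atm) above the reactant at its lowest located minimum at ωB97M-V/def2-TZVP//B3LYP-D3(BJ)/def2-SVP in the gas phase. The other standard state carries a barrier of 14.0 kcal/mol in free energy (harmonic, 1 M) above the reactant at its lowest located minimum at ωB97M-V/def2-TZVP//B3LYP-D3(BJ)/def2-SVP in the gas phase.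

Then the soft vibrations. Grimme's treatment places each vibration's entropy between that of a harmonic oscillator and that of a free rotor, the softer the vibration the closer to the rotor, while zero-point energy and enthalpy stay harmonic. With it the calculation has a barrier of 13.9 kcal/mol in free energy (low modes after Grimme, 1 atm) above the reactant at its lowest located minimum at ωB97M-V/def2-TZVP//B3LYP-D3(BJ)/def2-SVP in the gas phase. Its counterpart for the other standard state is a barrier of 13.9 kcal/mol in free energy (low modes after Grimme, 1 M) above the reactant at its lowest located minimum at ωB97M-V/def2-TZVP//B3LYP-D3(BJ)/def2-SVP in the gas phase.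

Worth noting as shifts too. Counting shifts, at B3LYP-D3(BJ)/def2-SVP in the gas phase, electronic energy with zero-point energy in place of electronic energy lowers the barrier, counted from the reactant at its lowest located minimum, by 1.2 kcal/mol. Likewise, at B3LYP-D3(BJ)/def2-SVP in the gas phase, enthalpy in place of electronic energy lowers the barrier, counted from the reactant at its lowest located minimum, by 1.2 kcal/mol. And at B3LYP-D3(BJ)/def2-SVP in the gas phase, free energy (low modes after Grimme, 1 atm) in place of electronic energy lowers the barrier, counted from the reactant at its lowest located minimum, by 1.1 kcal/mol.

From where is the count made? Everything so far starts at the reactant's lowest minimum. The minimum at the reactant end of the path is a starting point of its own, and from it the calculation has a barrier of 15.3 kcal/mol in electronic energy above the minimum at the reactant end of the path at ωB97M-V/def2-TZVP//B3LYP-D3(BJ)/def2-SVP in the gas phase.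

Where does the step lead? The path ends with a -21.3 kcal/mol reaction energy in electronic energy between the minima at the two ends of the path at ωB97M-V/def2-TZVP//B3LYP-D3(BJ)/def2-SVP in the gas phase. It also carries a -25.0 kcal/mol reaction energy in electronic energy between the minima at the two ends of the path at B3LYP-D3(BJ)/def2-SVP in the gas phase.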